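The bonds to be made and broken are read from the reaction `CC[C:1](=[CH2:8])[CH2:2][O:7][S@@:4](C)=O>>CC[C:1]([CH2:8][S:4](C)(=O)=[O:7])=[CH2:2]`: C8-S4 forms and C2-O7 breaks. The step drawn here, read from left to right, is a [2,3] rearrangement of an allyl sulfinate to an allyl sulfone. In the reactant, S4 is a stereocentre as drawn and carries a methyl group, a doubly bonded oxygen and O7. O7 links S4 to the methylene carbon C2. C2 is joined to C1, which bears an ethyl group and a double bond to the terminal methylene C8. In the product, C1-C2 rises to a double bond, C8-C1 drops to a single bond and O7-S4 rises to a double bond. S4 now bears C8 and two doubly bonded oxygens beside its methyl group, and C2 is the terminal methylene of the new alkene. At the saddle point the reacting atoms form a ring of five atoms. B3LYP-D3(BJ)/def2-SVP, gas phase, for energies, geometries and harmonic frequencies alike; in this class one molecule passes through the saddle point, and both barriers count from the reactant at its lowest located minimum. To the electronic barrier is added the change in zero-point energy, the energy that a molecule's vibrations keep even at absolute zero. This step's correction, -1.1 kcal/mol, is the barrier with zero-point energy, 34.6 kcal/mol, less the electronic barrier, 35.7 kcal/mol. The median of the corrections over 98 counted steps of this class is -1.2 kcal/mol; between -1.5 kcal/mol and -0.9 kcal/mol lie four of five; the step told here lies inside that range. An estimate for a further step of the class: its electronic barrier with 1.2 kcal/mol taken off, give or take 0.3 kcal/mol; at least four counted steps in five bear that out. For this step the median correction gives 34.5 kcal/mol, the computed barrier 34.6 kcal/mol: a gap of 0.1 kcal/mol, inside the margin.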